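The forecaster thought first of the selenium lone pair when it saw `Fc1ccc([N:5]=[N+:4]=[N-:8])cc1.C[Se][CH:9]=[CH2:2]>>C[Se][C@H:9]1[N:8]=[N:4][N:5](c2ccc(F)cc2)[CH2:2]1`. The step drawn here, read from left to right, is a 1,3-dipolar cycloaddition of an azide to an alkene. Partner A is `[N-:8]=[N+:4]=[N:5]c1ccc(F)cc1`, which bears N4, N5 and N8, and partner B is `[CH2:2]=[CH:9][Se]C`, which bears C2 and C9. N5 carries the fluorophenyl ring and N8 is the terminal nitrogen, while C9 carries the methylseleno group and C2 is the methylene end. Two bonds form, N5-C2 and N8-C9, and a ring of five atoms closes.

What can the structures alone tell before any energy exists? The forecaster reasoned that the lone pair would raise the alkene's highest occupied orbital, with the larger coefficient on C2. It mistakenly reasoned that the azide's lowest unoccupied orbital would have its largest coefficient on N5, though in an azide that orbital is larger on the terminal nitrogen, N8. The forecaster concluded that the interaction between N5 and C2 should be the stronger one. N5-C2 was therefore expected to be the shorter forming bond at the saddle point. N8-C9 was expected to lag clearly because C9 would develop partial positive character stabilised by selenium. The forecaster argued that the azide would have to bend and the alkene would have to lose its pi bond before much new bonding appeared. The forecaster inferred from that cost one definite height for the barrier above the complex of the two partners. Both forming bonds should remain beyond normal single-bond length with the reactants still largely intact, so the forecaster judged the transition state early.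

Each of these questions now goes to the optimised saddle point, one at a time. How close has the first pair of atoms come? The structure has an N5-C2 distance of 2.11 Å at the transition state. The forecast of 2.10 Å for N5-C2 proved 0.01 Å too short, which counts as a hit. What about the second pair? Beside it the saddle point holds an N8-C9 distance of 2.16 Å. The forecast of 2.40 Å for N8-C9 proved 0.24 Å too long. Set directly side by side, N5-C2 at the transition state, 2.11 Å, is shorter than N8-C9, 2.16 Å. A distance means little until its end point is known. The destination lies in an N5-C2 distance of 1.46 Å at the product end of the path and an N8-C9 distance of 1.47 Å.

Lengths need a second measure beside them: by bond order is meant the Wiberg bond order in the IAO basis, by charge the IAO charge, at B3LYP-D3(BJ)/def2-SVP. How much bonding already exists between the partners? The saddle point has a bond order of 0.35 for N5-C2 at the transition state and a bond order of 0.36 for N8-C9. And what remains inside each partner? Here the azide shows a bond order of 1.39 for N5-N4 and a bond order of 2.08 for N8-N4, and the alkene shows a bond order of 1.53 for C2-C9. These values still need a scale that runs from one end of the path to the other. On that scale, the two forming bonds have made 35% of their change in bond order on average, with a synchronicity of 0.99 at the transition state. N5-C2 and N8-C9 are about equally far along at the transition state. The blind forecast that the transition state would be early holds: the saddle point is early.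

That leaves the energy, and a sceptic first asks how it is counted: unless something else is named, an energy here is an electronic energy at ωB97M-V/def2-TZVP on geometries from B3LYP-D3(BJ)/def2-SVP in the gas phase and a barrier is counted from the complex of the two partners. Does the step pay back its climb? The path ends with a reaction energy of -25.8 kcal/mol at ωB97M-V/def2-TZVP//B3LYP-D3(BJ)/def2-SVP in the gas phase, in electronic energy, between the minima at the two ends of the path. Who pays for reaching the saddle point, and how much comes back from the contact between the partners? The geometry's own functional comes first, with a 21.3 kcal/mol barrier at B3LYP-D3(BJ)/def2-SVP in the gas phase, in electronic energy, above the complex of the two partners. From the separated molecules, the 22.2 kcal/mol of electronic energy to distort partner A, the 8.1 kcal/mol of electronic energy to distort partner B and the electronic interaction energy of -15.2 kcal/mol between them add up to the barrier of 15.1 kcal/mol in electronic energy above the separated molecules at B3LYP-D3(BJ)/def2-SVP in the gas phase. Keep basis-set superposition in mind: with a double-zeta basis, partners that sit close use each other's basis functions, so the complex and the saddle point both come out a few kcal/mol too low relative to the separated molecules. Does the surrounding medium alter that height? In one polar continuum, the barrier, counted from the separated molecules, rises by 1.3 kcal/mol on the way from the gas phase into a conductor-like polarizable continuum model of acetonitrile, at B3LYP-D3(BJ)/def2-SVP, in electronic energy. In one of the toluene models, the barrier, counted from the separated molecules, falls by 1.1 kcal/mol on the way from the gas phase into the SMD (solvation model based on density) continuum model of toluene, at B3LYP-D3(BJ)/def2-SVP, in electronic energy. The last thing to ask is how high the climb from the complex stands. The calculation gives a 25.3 kcal/mol barrier at ωB97M-V/def2-TZVP//B3LYP-D3(BJ)/def2-SVP in the gas phase, in electronic energy, above the complex of the two partners. The blind forecast of 19.0 kcal/mol for the barrier in electronic energy above the complex of the two partners at ωB97M-V/def2-TZVP//B3LYP-D3(BJ)/def2-SVP in the gas phase proved 6.3 kcal/mol too low.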